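Take the reaction as drawn, `C=C[S:7]CC.C[C:6](=[O:1])[O:4][OH:9]>>C=C[S@:7](CC)=[O:9].C[C:6]([OH:1])=[O:4]`, and list the bonds to be made and broken: S7-O9 and H9-O1 form, while O9-H9 and O9-O4 break. As drawn, from left to right, this step is an oxidation of a sulfide or thiophene at sulfur by a peracid.

On the left stand two molecules. The sulfide `C=C[S:7]CC` is ethyl vinyl sulfide: its sulfur, S7, carries two carbon groups, a vinyl group and an ethyl group, and the carbon-carbon double bond of the vinyl group sits directly next to S7. The peracid `C[C:6](=[O:1])[O:4][OH:9]` is peracetic acid. Read it from the methyl end: a methyl group on C6, then C6 doubly bonded to O1 and singly bonded to O4, then O4 joined to O9, and O9 capped by H9. On the right stand the sulfoxide `C=C[S@@](=O)CC` and acetic acid `CC(=O)O`.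

Now follow the atoms across, the way you would track them on a scheme. O9 starts on O4 with H9 attached. It ends on S7, drawn with a double bond to sulfur, and both of its old links are gone. S7 keeps its vinyl and ethyl groups and takes on O9 as a third substituent, and the product is drawn with a defined configuration at S7. H9 stays off the sulfoxide: it ends on O1, the atom drawn as the carbonyl oxygen of the peracid. That swaps the roles of the two oxygens on C6. O4 was the single-bonded oxygen, tied to O9; in acetic acid O4-C6 rises to a double bond. C6-O1 drops to a single bond, and O1 now holds the former H9.

The methyl group on C6 and the vinyl and ethyl groups on S7 stand on the same atoms on both sides of the arrow. Nothing else is drawn: no catalyst and no third molecule. All of this is one step, from the two partners to the two products.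

Energies are electronic, at B3LYP-D3(BJ)/def2-SVP in the gas phase, counted from the complex of the two partners; how far a bond has come means the share made of its change in Wiberg bond order between the path's two ends. 14.3 kcal/mol up to the saddle point, -41.7 kcal/mol from end to end of the path. At the saddle point S7-O9 measures 2.10 Å (bond order 0.46), H9-O1 measures 1.64 Å (bond order 0.15), O9-H9 measures 1.01 Å (bond order 0.71) and O9-O4 measures 1.86 Å (bond order 0.47). 30%: so far, on the mean, the four forming and breaking bonds have come at the saddle point; over 74 steps of the class, computed alike, the median is 26%, and the middle eight tenths run from 22% to 32%: this step lies inside that span. Halved at the median of their reaction energies, -41.7 kcal/mol, these steps show a median of 24% at the saddle points of the more downhill half and of 28% in the other half: in this class the bonds have come less far at the saddle points of the more downhill steps; this step is of the more downhill half. Three classes, computed alike and ordered by their median reaction energies, each with that median and, behind it, the median of how far the bonds have come at its saddle points: this step's class, 74 steps: -41.7 kcal/mol, 26%; a [2+2] cycloaddition of two ketenes to a 4-alkylidene beta-lactone (the diketene type), 245 steps: -30.7 kcal/mol, 33%; an uncatalysed transfer of two hydrogens from an alcohol to a carbonyl group, 40 steps: +5.8 kcal/mol, 51%. In this step's class the bonds have come within 6 points of the class's median in eight of ten or more of the steps: so much to allow for on a next step of the class; less far the more downhill that next step is. Oxidised sulfur needs a larger basis than def2-SVP. This step's reaction energy is better taken from ωB97M-V/def2-TZVP, which on the same geometries gives -52.0 kcal/mol. At ωB97M-V/def2-TZVP the median reaction energy for this step's class would be about -52 kcal/mol in place of -41.7 kcal/mol.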